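How high is the barrier of this step, and where does the step end? Here it is as drawn: `C[C-:1]([CH:6]=[CH2:4])[N+:3]#[C:9]c1c(F)c(F)c(F)c(F)c1F>>C[C:1]1=[CH:6][CH2:4][C:9](c2c(F)c(F)c(F)c(F)c2F)=[N:3]1`. As drawn, from left to right, this step is a 1,5-electrocyclisation of a C-vinyl nitrile ylide.

Reading the left side: C1 carries the formal negative charge, a methyl group, N3 and a vinyl group, made of C6 and the terminal methylene carbon C4. N3 carries the formal positive charge and a triple bond to C9, and C9 bears the pentafluorophenyl ring. On the right side the atoms C1, C6, C4, C9 and N3 make up the ring. The product is a five-membered ring.

One bond is drawn as new: C9-C4 forms. No bond is drawn as breaking. C1-C6 rises to a double bond, C6-C4 drops to a single bond and N3-C9 drops from a triple to a double bond. C1-N3 is drawn single on both sides, and its computed bond order comes in below. Open questions for the saddle point: how close are C4 and C9 there, how far has each of these bonds moved, and which way does charge shift at the two atoms that join?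

Start with the gap between the two joining carbons. The optimised structures show C9-C4 at 2.43 Å at the transition state and C9-C4 at 1.52 Å at the product end of the path. Now the bond orders, where bond orders are Wiberg bond orders in the IAO basis and charges are IAO charges, at B3LYP-D3(BJ)/def2-SVP. For the new bond, the calculation has C9-C4 with a bond order of 0.31 at the transition state. C9-C4 has covered 25% of the way to its product bond order. Around the rest of the ring stand C1-C6 with a bond order of 1.31, C6-C4 with a bond order of 1.58 and C1-N3 with a bond order of 1.38. The saddle point is early. The path has a single stage.

On the charges, compare the two joining carbons at both ends of this stretch. The starting values are -0.06 e on C9 at the reactant end of the path and -0.29 e on C4. Against them stand 0.00 e on C9 at the transition state and -0.31 e on C4.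

Now the height of the climb. What follows is free energy (low modes after Grimme, 1 atm) at PBE0-D3(BJ)/def2-TZVP on geometries from B3LYP-D3(BJ)/def2-SVP in the gas phase, with each barrier counted from the reactant at its lowest located minimum, wherever nothing else is named. Closing the ring takes a 10.9 kcal/mol barrier above the reactant at its lowest located minimum, in free energy (low modes after Grimme, 1 atm) at PBE0-D3(BJ)/def2-TZVP//B3LYP-D3(BJ)/def2-SVP in the gas phase. Does a continuum around the molecule shift that height? Going from the gas phase to the SMD (solvation model based on density) continuum model of acetonitrile at B3LYP-D3(BJ)/def2-SVP, in electronic energy, moves the barrier, counted from the reactant at its lowest located minimum, by 0.6 kcal/mol: the two values count as about the same. And the end of the step? The ring closes with a reaction energy that comes to -44.9 kcal/mol between the reactant and the product, each at its lowest located minimum, in free energy (low modes after Grimme, 1 atm) at PBE0-D3(BJ)/def2-TZVP//B3LYP-D3(BJ)/def2-SVP in the gas phase.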